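Student: My notes give several numbers for the barrier of one saddle point, so what is the barrier of this step?

Tutor: Begin with the bonds in `CC[S@@:8](=O)[O:1][CH2:6][C:9]#[C:3]C1OCCO1>>CC[S:8](=O)(=[O:1])[C:3](C1OCCO1)=[C:9]=[CH2:6]`: C3-S8 forms and C6-O1 breaks. In the reactant, O1 links S8 to the methylene carbon C6, and C6 is joined to C9, which is triply bonded to C3. S8 also carries an ethyl group and a second oxygen, and C3 carries the ring with two oxygens. On the right, C3-C9 is drawn double, C9-C6 is drawn double and O1-S8 is drawn double. At the transition state the reacting atoms form a ring of five atoms.

As drawn, from left to right, this step is a [2,3] rearrangement of a propargyl sulfinate to an allenyl sulfone.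

How high is the saddle point, how does its height read in each kind of energy, and from where is it counted?

The setting, unless another is named: electronic energy, ωB97M-V/def2-TZVP//B3LYP-D3(BJ)/def2-SVP, the gas phase, with a barrier measured from the reactant at its lowest located minimum.

Take the bare electronic energy: the step has a barrier that comes to 22.4 kcal/mol in electronic energy above the reactant at its lowest located minimum at ωB97M-V/def2-TZVP//B3LYP-D3(BJ)/def2-SVP in the gas phase. With zero-point energy, the step has a barrier that comes to 21.9 kcal/mol in electronic energy with zero-point energy above the reactant at its lowest located minimum at ωB97M-V/def2-TZVP//B3LYP-D3(BJ)/def2-SVP in the gas phase. Going from electronic energy to electronic energy with zero-point energy at B3LYP-D3(BJ)/def2-SVP in the gas phase moves the barrier, counted from the reactant at its lowest located minimum, by 0.5 kcal/mol: the two values count as about the same.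

The enthalpy of activation is the difference in enthalpy between the saddle point and the starting reactant, with zero-point and thermal energy counted in. Here the step has a barrier that comes to 21.1 kcal/mol in enthalpy above the reactant at its lowest located minimum at ωB97M-V/def2-TZVP//B3LYP-D3(BJ)/def2-SVP in the gas phase. Going from electronic energy to enthalpy at B3LYP-D3(BJ)/def2-SVP in the gas phase lowers the barrier, counted from the reactant at its lowest located minimum, by 1.3 kcal/mol.

Now the free energy: the step has a barrier that comes to 24.3 kcal/mol in free energy (harmonic, 1 atm) above the reactant at its lowest located minimum at ωB97M-V/def2-TZVP//B3LYP-D3(BJ)/def2-SVP in the gas phase. Going from electronic energy to free energy (harmonic, 1 atm) at B3LYP-D3(BJ)/def2-SVP in the gas phase raises the barrier, counted from the reactant at its lowest located minimum, by 1.9 kcal/mol.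

What of the low modes? With their treatment, the step has a barrier that comes to 23.2 kcal/mol in free energy (low modes after Grimme, 1 atm) above the reactant at its lowest located minimum at ωB97M-V/def2-TZVP//B3LYP-D3(BJ)/def2-SVP in the gas phase. Going from electronic energy to free energy (low modes after Grimme, 1 atm) at B3LYP-D3(BJ)/def2-SVP in the gas phase moves the barrier, counted from the reactant at its lowest located minimum, by 0.8 kcal/mol: the two values count as about the same.

The standard state comes next. The harmonic treatment gives a barrier that comes to 24.3 kcal/mol in free energy (harmonic, 1 M) above the reactant at its lowest located minimum at ωB97M-V/def2-TZVP//B3LYP-D3(BJ)/def2-SVP in the gas phase. The treatment of low modes gives a barrier that comes to 23.2 kcal/mol in free energy (low modes after Grimme, 1 M) above the reactant at its lowest located minimum at ωB97M-V/def2-TZVP//B3LYP-D3(BJ)/def2-SVP in the gas phase.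

From where is all this counted? So far, every barrier has started from the zero named in the setting. The minimum at the reactant end of the path is a starting point of its own. That zero gives a barrier that comes to 21.2 kcal/mol in electronic energy above the minimum at the reactant end of the path at ωB97M-V/def2-TZVP//B3LYP-D3(BJ)/def2-SVP in the gas phase.

Where does the step lead?

The step has a reaction energy of -4.0 kcal/mol in electronic energy between the minima at the two ends of the path at B3LYP-D3(BJ)/def2-SVP in the gas phase.

The step has a reaction energy of -15.1 kcal/mol in electronic energy between the minima at the two ends of the path at ωB97M-V/def2-TZVP//B3LYP-D3(BJ)/def2-SVP in the gas phase.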